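Notes to self on the methyl shift in `C=C(C)/C(C)=[NH+]\[CH2-]`. What the forecaster could see: the two drawn structures, the list of bonds that change, and the method to be used. What it could not see: any energy, any distance, any bond order from the calculation itself.

The labelled reaction is `C=[C:2](/[C:4](C)=[NH+:6]\[CH2-:9])[CH3:3]>>C=[C:2]=[C:4](C)[NH:6][CH2:9][CH3:3]`. Reading it off the drawing: C9 is the methylene end carrying the formal negative charge, attached to N6, which carries the formal positive charge and one hydrogen. C4 is doubly bonded to N6 and singly bonded to C2. C2 bears the methyl carbon C3 and a terminal methylene group. In the product `C=[C:2]=[C:4](C)[NH:6][CH2:9][CH3:3]` the formal charges are gone, C3 sits on C9 as part of an ethyl group on nitrogen, and C2 is the middle carbon of an allene. So C9-C3 forms and C3-C2 breaks, and the methyl carbon travels from one end of the chain C2, C4, N6, C9 to the other.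

Now the reasoning from the structures alone. The forecaster pictured the methyl carbon bridging C2 and C9 in a cyclic arrangement. It reasoned that the pair on C9 would attack C3 while the electrons of the breaking bond would fold into the pi system. The forecaster thought the loss of the formal charges should give a strong driving force. It also argued that a methyl group should be a poor migrating group, and that the transferring carbon would have to flatten with no help from substituents. The forecaster concluded that the driving force would offset the intrinsic cost of the shift only in part, and it guessed the barrier on that footing. For the geometry, the forecaster reasoned that the methyl carbon should sit roughly midway between its two partners. It expected the breaking bond to be stretched and the forming bond to be somewhat the longer of the two. It guessed a central transition state.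

On to the computed saddle point, geometry first. As a reference for the new bond, the optimised structures have a C9-C3 distance of 1.53 Å at the product end of the path. At the saddle point the calculation finds a C9-C3 distance of 2.13 Å at the transition state. For this forming bond, the forecast of 2.25 Å for C9-C3 came out 0.12 Å too long, which counts as a hit.

The old bond starts from a C3-C2 distance of 1.51 Å at the reactant end of the path. The saddle point shows a C3-C2 distance of 2.08 Å at the transition state. The forecast of 2.05 Å for C3-C2 came out 0.03 Å too short, which counts as a hit. Side by side, C3-C2 at the transition state, 2.08 Å, is shorter than C9-C3, 2.13 Å.

Next question: how far have the bonds come in electronic terms? A definition is needed here: by bond order is meant the Wiberg bond order in the IAO basis, by charge the IAO charge, at B3LYP-D3(BJ)/def2-SVP. The methyl carbon holds a C9-C3 bond order of 0.49 at the transition state and a C3-C2 bond order of 0.48. Expressed as progress, C9-C3 stands at 48% of its change in bond order, and C3-C2 stands at 54% of its change in bond order. The backbone responds as well, with a C4-C2 bond order of 1.48 and a C9-N6 bond order of 1.25. For the two bonds to C3, on average the two forming and breaking bonds stand at 51% of their change in bond order. As to the course of the path, along the path the bonds change in one stage. On where the saddle point lies, the blind forecast that the transition state would be central holds: this is a central transition state.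

Charges, each atom against its own starting value. C9 goes from -0.36 e on C9 at the reactant end of the path to -0.19 e on C9 at the transition state. The migrating carbon carries -0.38 e on C3 at the reactant end of the path and then -0.43 e on C3 at the transition state.

Energies come at the end. Convention for these notes: the level is ωB97M-V/def2-TZVP//B3LYP-D3(BJ)/def2-SVP in the gas phase and the energies are given in electronic energy, unless something else is named; a barrier is counted from the minimum at the reactant end of the path. Across the whole step the calculation gives a -18.8 kcal/mol reaction energy in electronic energy between the minima at the two ends of the path at ωB97M-V/def2-TZVP//B3LYP-D3(BJ)/def2-SVP in the gas phase. The climb to the saddle point comes out as a 51.7 kcal/mol barrier in electronic energy above the minimum at the reactant end of the path at ωB97M-V/def2-TZVP//B3LYP-D3(BJ)/def2-SVP in the gas phase. Regarding that height, the blind forecast of 30.0 kcal/mol for the barrier in electronic energy above the minimum at the reactant end of the path at ωB97M-V/def2-TZVP//B3LYP-D3(BJ)/def2-SVP in the gas phase came out 21.7 kcal/mol too low.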